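Let us put on the board what the forecaster could see and what was hidden from it. It had the two drawn structures, the list of bonds that change, the method and the medium. It had no length, no energy and no charge from the calculation. The step is `[H][H].[O:8]=[NH+:4][O-:1]>>[OH:8][NH:4][OH:1]`, and for our naming partner A is `[O:8]=[NH+:4][O-:1]`, which bears O1, N4 and O8, and partner B is `[H][H]`, which bears Ha and Hb. As drawn, Hb-Ha breaks, O8-Hb forms and O1-Ha forms, and the reacting atoms close a ring of five atoms at the saddle point. N4 carries a formal positive charge, O1 a formal negative one, and O8 is drawn with a double bond to N4.

Now the reasoning. The forecaster pictured dihydrogen adding across the three heavy atoms in one cyclic event. The forecaster mistakenly judged the two oxygens to be unequal, since only O1 is drawn with the negative charge; in fact they are equivalent by resonance. From that mistaken premise it reasoned that O1 would reach for Ha as a proton, and that the electron pair would drift toward Hb for capture by O8. On these lines the O1-Ha contact was expected to be the shorter of the two new contacts at the saddle point. Both were expected to stand beyond their final lengths. For the energy, the forecaster argued that splitting a strong bond should be costly even when the overall reaction releases energy. The forecaster thought that the energy release would pull the saddle point toward the reactants, but that the dihydrogen bond would need stretching before the new bonds paid back. It concluded that the transition state should be central.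

We turn to the geometry. In the optimised saddle point we find O8-Hb measuring 1.37 Å at the transition state. On that contact, the forecast of 1.48 Å for O8-Hb came out 0.11 Å too long, which counts as a hit. The other oxygen comes next, and the structure has O1-Ha measuring 1.37 Å. The forecast of 1.30 Å for O1-Ha came out 0.07 Å too short, which counts as a hit. Between the two hydrogens the distance goes from Hb-Ha measuring 0.76 Å at the reactant end of the path to Hb-Ha measuring 1.04 Å at the transition state. The saddle point is characterised by a single imaginary frequency of 1876i cm-1, and in that motion Hb-Ha makes up 47% of the stretching of the three forming and breaking bonds in the imaginary mode.

How far have the bonds come? A word on definitions before we answer: the charges are IAO charges and the bond orders are of Wiberg's kind, in the IAO basis, at B3LYP-D3(BJ)/def2-SVP. For the two new bonds, O8-Hb stands at 50% of its change in bond order at the transition state, and O1-Ha stands at 50% of its change in bond order. For the bond that is given up, Hb-Ha stands at 56% of its change in bond order. Across the set, the three forming and breaking bonds have made 52% of their change in bond order on average. As to where the saddle point lies on the path, the blind forecast that the transition state would be central holds: the transition state is central.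

What remains is the height of the climb. Our convention for it: barriers are counted from the complex of the two partners; unless something else is named they are given in electronic energy, in the gas phase, at ωB97M-V/def2-TZVP//B3LYP-D3(BJ)/def2-SVP. Splitting the cost between the fragments, the 30.5 kcal/mol of electronic energy to distort partner A, the 18.6 kcal/mol of electronic energy to distort partner B and the electronic interaction energy of -2.5 kcal/mol between them add up to the barrier of 46.6 kcal/mol in electronic energy above the separated molecules at B3LYP-D3(BJ)/def2-SVP in the gas phase. From one end of the path to the other the calculation gives a reaction energy in electronic energy between the minima at the two ends of the path at ωB97M-V/def2-TZVP//B3LYP-D3(BJ)/def2-SVP in the gas phase that comes to -12.1 kcal/mol. For the climb itself we write down a barrier in electronic energy above the complex of the two partners at ωB97M-V/def2-TZVP//B3LYP-D3(BJ)/def2-SVP in the gas phase that comes to 49.7 kcal/mol. Set against that number, the blind forecast of 33.0 kcal/mol for the barrier in electronic energy above the complex of the two partners at ωB97M-V/def2-TZVP//B3LYP-D3(BJ)/def2-SVP in the gas phase came out 16.7 kcal/mol too low.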